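Which bonds have to be made and broken in `N#C[c:6]1[cH:9][cH:5]o[cH:7]1.COC[C:8](C)=[S:1]>>COC[C@:8]1(C)[C@H:5]2O[C@H:7]([C:6](C#N)=[CH:9]2)[S:1]1`?

The step drawn here, read from left to right, is a hetero-Diels-Alder reaction of a diene with a thiocarbonyl compound.

The bonds to be made are C5-C8 and C7-S1. Each of them joins the two molecules, and no sigma bond is cut anywhere in the drawing. The left-hand molecule is a furan, a five-membered ring of C5, C9, C6, C7 and one oxygen, with that oxygen between C5 and C7. C5 and C7 are the two ends of its diene, each carrying one hydrogen, and C6, bonded to C7, carries the cyano group. The other molecule is a thioketone: C8 is doubly bonded to S1 and carries a methyl group and a methoxymethyl group. S1 is bound to C7, the ring carbon beside the cyano-bearing C6, and C8 is bound to C5 in the single molecule of the product side. C8-S1 drops to a single bond. With the furan drawn with its double bonds at C5-C9 and C6-C7, both of these drop to a single bond, and C9-C6 rises to a double bond. The product holds a new six-membered ring of C5, C9, C6, C7, S1 and C8, and the furan oxygen bridges C5 and C7 across it. C5, C7 and C8 are drawn as stereocentres in the product.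

The class is one in which two molecules become one; both reaction energies are differences between the separate, relaxed molecules of the two sides, product side less reactant side; energies, geometries and harmonic frequencies alike come from B3LYP-D3(BJ)/def2-SVP, gas phase; the free energies refer to 298.15 K and to ideal gases at 1 atm each; by the entropy term is meant minus the temperature times the step's change of entropy: plus where entropy falls, minus where it rises. The correction of this step is +17.9 kcal/mol: its reaction energy is -11.5 kcal/mol in electronic energy and 6.4 kcal/mol in free energy. The entropy term alone comes to +15.5 kcal/mol: the product is one molecule where two moved and turned freely, and that motion is now vibration; the rest of the correction, +2.4 kcal/mol, is zero-point energy and thermal enthalpy. Leaving the class aside and counting all 30,148 computed steps in which two molecules become one, none larger than 28 non-hydrogen atoms, the corrections centre on a median of +18.1 kcal/mol, with four in five between +16.0 kcal/mol and +19.8 kcal/mol; a step of an unknown class can go by the rule by the count of molecules: add 18.1 kcal/mol to its electronic reaction energy, with a margin of 2.1 kcal/mol. That count is mostly of cycloadditions, though, and a whole class of any kind can lie outside its margin, often at about 15 kcal/mol. Taken by itself, this class has 160 counted steps with a median correction of +17.9 kcal/mol, and +16.9 kcal/mol to +18.9 kcal/mol holds four in five; this step lies inside that range. The reaction energy in free energy of a further step of this class is estimated as its electronic reaction energy plus 17.9 kcal/mol, the margin being 1.0 kcal/mol, that range's farthest reach from its median, which covers at least four in five of the counted steps; the two margins come from how far the corrections scatter; the error of the level itself is in neither. For this step the estimate by the count of molecules is 6.6 kcal/mol, the computed value 6.4 kcal/mol: 0.2 kcal/mol away, inside the count's margin of 2.1 kcal/mol. The class's rule on this step: -11.5 kcal/mol plus 17.9 kcal/mol gives 6.4 kcal/mol, which is the computed value to the tenth; on this step the class's rule is the closer of the two.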